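Faced with `c1cc(ccc1)C(CC[N:6](CCC[CH2:2][Br:4])Cc1c(cccc1)O)c1ccccc1>>c1(C(c2ccccc2)CC[N+:6]2(Cc3c(cccc3)O)CCC[CH2:2]2)ccccc1.[Br-:4]`, the forecaster thought of the lone pair on N6 as the attacking partner, coming in at C2 from behind the C2-Br4 bond. The reaction is a cyclisation in which an amine displaces bromide from its own chain. The drawn reactant is a tertiary amine whose nitrogen N6 bears three carbon arms: an ortho-hydroxybenzyl group, a diphenylpropyl chain and the butyl chain that ends in C2-Br4. N6-C2 forms and C2-Br4 breaks, which leaves a cationic ring and a bromide ion. The ring of the product has five members.

The forecaster judged that a primary carbon, a good leaving group and a five-membered closure should make the ring formation easy. The forecaster reasoned that the main cost would lie in the gas phase, where a cation parting from bromide would be paid for only by their mutual attraction. It reasoned that the transition state should therefore be late, with the C2-Br4 bond well stretched and much of the charge on Br4. The forecaster pictured the ortho hydroxyl group in a weak contact with N6 in the reactant, occupying the lone pair that the attack would need. Loosening that contact should add to the barrier. Freezing the rotors of the chain should add a small entropic penalty as well. The forecaster concluded that the barrier would come from a balance of the easy closure against poor charge stabilisation and the lost contact. It expected the lengths of N6-C2 and C2-Br4 at the saddle point to reflect the late character.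

Structures and energies are those of a neural network potential named OrbMol v2. The measure is gas-phase free energy (Grimme's treatment of low modes, at 298 K and 1 atm), from the path's first minimum. For this ring closure the calculation arrives at a barrier that comes to 25.2 kcal/mol. The blind guess of 25.0 kcal/mol for the barrier turned out 0.2 kcal/mol too low. Between reactant and product stands a reaction energy of -1.2 kcal/mol from start to end of the path, where the products stay together as an ion pair. The barrier is that of a single starting conformer.

Now the geometry of the saddle point. GFN2-xTB supplied the Wiberg bond orders. The computed structure shows N6-C2 with a bond order of 0.30 at the transition state and C2-Br4 with a bond order of 0.58. By these bond orders, the transition state lies earlier than the forecaster expected. The bond to bromine appears in the reactant with C2-Br4 measuring 1.95 Å at the path's reactant end, and the saddle point shows C2-Br4 at 2.46 Å at the saddle point. The forecast of 2.52 Å for C2-Br4 was 0.06 Å too long. The new bond appears in the product with N6-C2 measuring 1.52 Å at the product end of the path, and the saddle point has N6-C2 measuring 2.07 Å at the saddle. The guess of 2.05 Å for N6-C2 turned out 0.02 Å too short. The potential aims to copy ωB97M-V in def2-TZVPD.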